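The question is how high the barrier of the step `CC(C)(C)[C:8]#[N+:5][N-:4]C.CC(=O)[C:1]#[CH:2]>>CC(=O)[c:1]1[n:4](C)[n:5][c:8](C(C)(C)C)[cH:2]1` stands, how long the two forming bonds are at its transition state, and how far along the path that saddle point lies.

The forecaster thought that the acetyl group would withdraw density from the triple bond and make the terminal carbon C2 the electrophilic end. The step drawn here, read from left to right, is a 1,3-dipolar cycloaddition of a nitrile imine to an alkyne. Partner A is `C[N-:4][N+:5]#[C:8]C(C)(C)C`, which bears N4, N5 and C8, and partner B is `[CH:2]#[C:1]C(C)=O`, which bears C1 and C2. In partner A the tert-butyl group stands on C8 and the methyl group on N4. In partner B the acetyl group stands on C1 and a hydrogen on C2. Two new bonds join the molecules: C8-C2 forms and N4-C1 forms. The product holds a five-membered ring with its two nitrogens side by side.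

To the forecaster, C8 was the nucleophilic end of the dipole. It reasoned that the main interaction should be the filled orbital of the dipole at C8 engaging the empty orbital at C2. The forecaster expected the N4-C1 contact to lag because N4 would have to approach the carbon beside the carbonyl. It reasoned that the hydrogen on C2 should offer small resistance to the tert-butyl group on C8. The forecaster argued that the activated triple bond would ease the electronic part of the climb. It argued that the main price should be the free energy of bringing two molecules into one ordered cyclic arrangement. The forecaster inferred its barrier from these two costs. It reasoned that the product ring would be strongly stabilised and that the reaction would be very exergonic. The forecaster concluded that the transition state should lie early, with both forming bonds still long and N4-C1 the longer of the two.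

Now the calculation. For the energies, here the level is ωB97M-V/def2-TZVP//B3LYP-D3(BJ)/def2-SVP in the gas phase, energies are told in free energy (low modes after Grimme, 1 atm) and a barrier is measured from the separated molecules, save where something else is named. The path runs in one stage. With the saddle point and the minima on both sides kept as optimised at B3LYP-D3(BJ)/def2-SVP, the barrier in free energy (low modes after Grimme, 1 atm) above the separated molecules in the gas phase comes to 8.7 kcal/mol at B3LYP-D3(BJ)/def2-SVP, 7.8 kcal/mol at B3LYP-D3(BJ)/6-31G(d), 11.9 kcal/mol at B3LYP-D3(BJ)/def2-TZVP, 13.7 kcal/mol at ωB97X-D/6-311+G(d,p) and 14.0 kcal/mol at ωB97M-V/def2-TZVP. The blind forecast of 20.0 kcal/mol for the barrier in free energy (low modes after Grimme, 1 atm) above the separated molecules at ωB97M-V/def2-TZVP//B3LYP-D3(BJ)/def2-SVP in the gas phase lies 6.0 kcal/mol over the calculated value. Across the whole step, the two sides are separated by a -98.6 kcal/mol reaction energy in free energy (low modes after Grimme, 1 atm) between the separate, relaxed molecules of the two sides at ωB97M-V/def2-TZVP//B3LYP-D3(BJ)/def2-SVP in the gas phase.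

The geometry of the saddle point comes next, starting with the carbon-carbon contact. The optimised structure has C8-C2 at 2.29 Å at the transition state. The forecast of 2.20 Å for C8-C2 is 0.09 Å shorter than the calculated value and counts as a hit. The contact between nitrogen and carbon appears as N4-C1 at 2.67 Å. The forecast of 2.60 Å for N4-C1 is 0.07 Å shorter than the calculated value and counts as a hit. The finished ring has C8-C2 at 1.41 Å at the product end of the path and N4-C1 at 1.37 Å.

Reaching the saddle-point geometry has a price in each molecule. Partner A pays 6.0 kcal/mol of electronic energy to distort partner A into its transition-state shape at B3LYP-D3(BJ)/def2-SVP in the gas phase. Partner B pays 3.9 kcal/mol of electronic energy to distort partner B into its transition-state shape at B3LYP-D3(BJ)/def2-SVP in the gas phase. The contact of the two molecules brings an electronic interaction energy of -15.6 kcal/mol between the two distorted partners at the transition state at B3LYP-D3(BJ)/def2-SVP in the gas phase. The frontier orbitals of the separate partners are the next thing to read. The gap from the HOMO of partner A to the LUMO of partner B at B3LYP-D3(BJ)/def2-SVP, 3.9 eV, is smaller than the gap from the HOMO of partner B to the LUMO of partner A at B3LYP-D3(BJ)/def2-SVP, 7.1 eV.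

What remains is how far the bonds have come at the saddle point. By bond order is meant the Wiberg bond order in the IAO basis, by charge the IAO charge, at B3LYP-D3(BJ)/def2-SVP. The two new contacts appear as C8-C2 with a bond order of 0.24 at the transition state and N4-C1 with a bond order of 0.11. The bonds of the old framework stand as C8-N5 with a bond order of 2.09 and C2-C1 with a bond order of 2.60. Charge moves between the molecules as well: partner A has given up 0.17 e of charge at the transition state, and partner B has taken up 0.17 e of charge at the transition state. Measured against the whole path, C8-C2 stands at 16% of its change in bond order at the transition state, and N4-C1 stands at 7% of its change in bond order. The two forming bonds have made 12% of their change in bond order on average. The blind forecast that the transition state would be early holds: the saddle point is early.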